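On the reactant side of `CCC#[C:7][C:9]#[N:2]>>CCC#[C:7][N+:2]#[C-:9]`, C7 is an alkyne carbon whose triple bond runs to the carbon bearing an ethyl group, and C7 also carries a cyano group, made up of C9 and N2. Sorted by what happens to the bonds, this step stands with steps that start from one molecule, from two public data sets, recomputed alike, in which likewise a carbon-nitrogen bond forms and a carbon-carbon bond breaks. Of a structure only the changing bonds, and which of them have an atom in common, decide on membership; 10 non-hydrogen atoms is the largest member's size. The reactant `CCC#[C:7][C:9]#[N:2]` is an open chain of five carbons and one nitrogen, ending in N2, with two triple bonds joined through the single bond C7-C9. C7 has two neighbours, C9 and the other alkyne carbon; C9 has two, C7 and N2; N2 is terminal, with C9 as its only neighbour. None of the three bears a hydrogen or a formal charge. In the step C7-C9 breaks and C7-N2 forms, and C7 is the atom these two bonds share. The carbon that leaves C7 and the nitrogen that arrives there are already joined to each other, by C9-N2. At the saddle point C7, C9 and N2 form a ring of three atoms. The product `[C-:9]#[N+:2][C:7]#CCC`, an isomer of the reactant, is an isocyanide: the new bond C7-N2 ties the alkyne carbon to nitrogen, N2 now bears a formal positive charge, and C9, now terminal, bears a formal negative charge. Geometries from B3LYP-D3(BJ)/def2-SVP; on them electronic energies in the gas phase, barriers from the minimum at the reactant end of the path. 64.0 kcal/mol at M06-2X/def2-TZVP, 63.6 kcal/mol at ωB97M-V/def2-TZVP: this step's barrier moves by -0.4 kcal/mol between the two. Among the 297 steps of its class computed alike the median move is -0.6 kcal/mol; between -1.4 kcal/mol and +2.3 kcal/mol lie eight of ten: this step lies inside that span. A median move of -0.6 kcal/mol is less than the scatter around it: the allowance counts for more than the median; what carries over to a next step computed alike is the barrier at M06-2X/def2-TZVP plus the class's median, with an allowance of 2.9 kcal/mol, as an estimate of the barrier at ωB97M-V/def2-TZVP: eight of ten or more of the counted steps lay inside. If nothing is added, this step's barrier at M06-2X/def2-TZVP is 0.4 kcal/mol off the one at ωB97M-V/def2-TZVP; with the median added the sum reads 63.4 kcal/mol and misses by 0.2 kcal/mol: within the allowance. This step is itself among the 297 steps counted.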